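A: Start from the drawings. The trifluoromethyl member is `FC(F)(F)[CH2:2]/[CH:5]=[CH:1]\[CH:7]=[CH2:6]` and the phenyl member is `c1ccc([CH2:2]/[CH:5]=[CH:1]\[CH:7]=[CH2:6])cc1`. In each, C2 carries H2 and the varied group, and C2 is joined through C5, C1 and C7 to the methylene end C6.

B: Then the change sits directly on a reacting atom. Which bonds must go?

A: H2-C2 breaks and H2-C6 forms. In the same step C2-C5 rises to a double bond, as does C1-C7. C5-C1 drops to a single bond, and so does C7-C6. For the trifluoromethyl member the whole step is `FC(F)(F)[CH2:2]/[CH:5]=[CH:1]\[CH:7]=[CH2:6]>>FC(F)(F)/[CH:2]=[CH:5]/[CH:1]=[CH:7]\[CH3:6]`.

B: What would one say from the structures alone?

A: The forecaster reasoned that a phenyl ring on C2 would overlap with the p orbital developing there as the hydrogen leaves. It thought that the ring would end up conjugated with the new diene, so the product should be stabilised. The trifluoromethyl group was expected to offer no such conjugation, and it should only pull electron density away from C2. The forecaster expected the phenyl member to have the lower barrier, with a clear gap between the two.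

B: Fix the convention before any energy.

A: Agreed: what follows is electronic energy at ωB97M-V/def2-TZVP on geometries from B3LYP-D3(BJ)/def2-SVP in the gas phase wherever nothing else is named, with each barrier counted from the reactant at its lowest located minimum. On the ordering, the blind forecast that the phenyl member would have the lower barrier holds: the barrier in electronic energy above the reactant at its lowest located minimum at ωB97M-V/def2-TZVP//B3LYP-D3(BJ)/def2-SVP in the gas phase for the phenyl member, 35.4 kcal/mol, is lower than that for the trifluoromethyl member, 39.1 kcal/mol.

B: And the size of the difference?

A: The blind forecast of 3.0 kcal/mol for the gap by which the phenyl member would lie below the other, both barriers taken in electronic energy above the reactant at its lowest located minimum at ωB97M-V/def2-TZVP//B3LYP-D3(BJ)/def2-SVP in the gas phase, came out 0.7 kcal/mol too small, which counts as a hit. Stated from one member to the other, the barrier in electronic energy above the reactant at its lowest located minimum at ωB97M-V/def2-TZVP//B3LYP-D3(BJ)/def2-SVP in the gas phase of the trifluoromethyl member lies 3.7 kcal/mol above that of the phenyl member.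

B: Now the transition states. The group stands on C2. What of the two bonds to H2?

A: One definition comes in here: by bond order is meant the Wiberg bond order in the IAO basis, at B3LYP-D3(BJ)/def2-SVP. In the calculation, at the transition state of the trifluoromethyl member, H2-C2 and H2-C6 are about equally far along, and H2-C2 and H2-C6 are about equally far along at the transition state of the phenyl member.

B: The lengths?

A: The optimised saddle points say that H2-C6 at the transition state of the trifluoromethyl member, 1.43 Å, and H2-C2, 1.44 Å, are about the same, while H2-C6 at the transition state of the phenyl member, 1.46 Å, is longer than H2-C2, 1.42 Å. Setting the members side by side, the two members are about the same in the H2-C6 distance, the H2-C2 distance, the mean share of their change in bond order that the two forming and breaking bonds have made and the synchronicity, all at the transition state.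

B: Where along the path do they lie?

A: By the computed bond orders, the transition state is central in both members.

B: Where does each step end?

A: For the products, the reaction energy in electronic energy between the separate, relaxed molecules of the two sides at ωB97M-V/def2-TZVP//B3LYP-D3(BJ)/def2-SVP in the gas phase for the phenyl member, -4.7 kcal/mol, is lower than that for the trifluoromethyl member, -0.3 kcal/mol.

B: Does the geometry's own level have the two barriers as well?

A: It does: the barrier in electronic energy above the reactant at its lowest located minimum at B3LYP-D3(BJ)/def2-SVP in the gas phase for the phenyl member, 31.1 kcal/mol, is lower than that for the trifluoromethyl member, 35.4 kcal/mol.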